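`C[Se:2]c1ncco1.FC(F)(F)[C:4](=[O:8])[O:9][OH:6]`

Two bonds have to be made, Se2-O6 and H6-O8, and two have to be broken, O6-H6 and O6-O9, in the reaction `C[Se:2]c1ncco1.FC(F)(F)[C:4](=[O:8])[O:9][OH:6]>>C[Se@@:2](c1ncco1)=[O:6].FC(F)(F)[C:4]([OH:8])=[O:9]`. As drawn, from left to right, this step is an oxidation of a selenide to the selenoxide by a peracid.

The selenide `C[Se:2]c1ncco1` holds a five-membered ring with one nitrogen and one oxygen among its atoms. Se2 is bonded to a carbon of that ring and to a methyl group. In the peracid `FC(F)(F)[C:4](=[O:8])[O:9][OH:6]` the chain runs from the trifluoromethyl group through C4 to O9, then to O6, then to H6, and C4 also carries O8 by a double bond. O6 stands in Se2-O6, O6-H6 and O6-O9, so O6 has to leave O9 for Se2, and H6 has to leave O6 for O8. The drawn products are the selenoxide `C[Se@:2](=[O:6])c1ncco1`, with O6 on Se2, and `[O:9]=[C:4]([OH:8])C(F)(F)F`, with the former H6 on O8. Around C4, C4-O8 drops to a single bond and O9-C4 rises to a double bond.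

Now to the path itself. Here the level is B3LYP-D3(BJ)/def2-SVP in the gas phase, energies are told in electronic energy and a barrier is measured from the complex of the two partners, save where something else is named. The bond orders are of Wiberg's kind, in the IAO basis. Look at Se2-O6 and O6-O9: at 1% of the stretch of the path in which the bonds change, the electronic energy at B3LYP-D3(BJ)/def2-SVP in the gas phase is 8.4 kcal/mol above the complex of the two partners, with Se2-O6 at 2.66 Å (bond order 0.08), H6-O8 at 1.89 Å (0.07), O6-H6 at 0.99 Å (0.77), O6-O9 at 1.47 Å (0.89).

Where does the transition state lie? The transition state comes at 31% of the stretch of the path in which the bonds change. How high is it? The calculation finds a barrier that comes to 11.8 kcal/mol in electronic energy above the complex of the two partners at B3LYP-D3(BJ)/def2-SVP in the gas phase. Next to it stands a barrier that comes to 18.5 kcal/mol in electronic energy above the complex of the two partners at ωB97M-V/def2-TZVP//B3LYP-D3(BJ)/def2-SVP in the gas phase.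

How far have the four bonds come at that saddle point? At the transition state the four forming and breaking bonds stand, on average, at 21% of their change in bond order; under 40% counts as early and over 60% as late, so it is early; the per cent of the stretch measures something else, the place on the way. Which has come further there, the new Se2-O6 or the new H6-O8? At the transition state, Se2-O6 is further along than H6-O8. And O6-O9 against O6-H6? At the transition state, O6-O9 is further along than O6-H6.

Do the bonds change together or one after the other? Along the path Se2-O6 changes before H6-O8, and along the path O6-O9 changes before O6-H6. For the pair at H6, along the path H6-O8 and O6-H6 change together. The path has a single stage.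

At what place in the stretch does each bond reach the middle of its change? O6-O9 reaches half of its change at 38% of the stretch of the path in which the bonds change, and Se2-O6 reaches half of its change at 49% of that stretch. On the side of H6, H6-O8 reaches half of its change at 92% of that stretch, and O6-H6 reaches half of its change at 93% of that stretch.

Now look at H6 between O6 and O8: at 100% of the stretch of the path in which the bonds change, the electronic energy at B3LYP-D3(BJ)/def2-SVP in the gas phase is 10.4 kcal/mol below the complex of the two partners, with Se2-O6 at 1.75 Å (bond order 1.05), H6-O8 at 1.11 Å (0.58), O6-H6 at 1.45 Å (0.27), O6-O9 at 2.39 Å (0.02). The point at 100% of that stretch is not the path's end: its energy stands 26.2 kcal/mol above the minimum at the product end of the path. The calculation gives a reaction energy that comes to -36.6 kcal/mol in electronic energy between the minima at the two ends of the path at B3LYP-D3(BJ)/def2-SVP in the gas phase.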